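`C[C:1](=[O:2])[CH:6]=[C:8]=[O:5].Brc1ccc([C:4]#[CH:3])cc1`

Put methoxymethyl where 4-bromophenyl stood on C4: what does that do to the barrier, and what does it do to each of the two new bonds at the transition state?

Start with the drawn reaction, 4-bromophenyl member: `C[C:1](=[O:2])[CH:6]=[C:8]=[O:5].Brc1ccc([C:4]#[CH:3])cc1>>C[c:1]1[o:2][cH:3][c:4](-c2ccc(Br)cc2)[c:8](=[O:5])[cH:6]1`. The partner shared by both members is `C[C:1](=[O:2])[CH:6]=[C:8]=[O:5]`. C1 carries a methyl group and is double-bonded to O2, C6 links C1 to C8, and C8 sits between C6 and O5, double-bonded to both. The alkyne is what varies: `Brc1ccc([C:4]#[CH:3])cc1` in one member, `COC[C:4]#[CH:3]` in the other. In the first, the aromatic ring is bonded straight to C4. In the second, a methylene carbon links C4 to the ether oxygen. C3 keeps its hydrogen in both.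

Two bonds form: O2-C3 and C8-C4. The product is a six-membered ring, `C[c:1]1[cH:6][c:8](=[O:5])[c:4](-c2ccc(Br)cc2)[cH:3][o:2]1` or `COC[c:4]1[cH:3][o:2][c:1](C)[cH:6][c:8]1=[O:5]`. Note where the change sits: directly on C4, an atom that gains a bond, with C3 as its neighbour across the alkyne.

Open questions, then. Does the barrier shift? Does C8-C4 change at the transition state? Does O2-C3, at the other alkyne carbon?

Energies come in here. Unless something else is named, an energy here is an electronic energy at ωB97M-V/def2-TZVP on geometries from B3LYP-D3(BJ)/def2-SVP in the gas phase, and a barrier is counted from the separated molecules. For the swap, the calculation has it that from the 4-bromophenyl member to the methoxymethyl member the barrier in electronic energy above the separated molecules at ωB97M-V/def2-TZVP//B3LYP-D3(BJ)/def2-SVP in the gas phase goes down by 2.2 kcal/mol, from 25.0 kcal/mol to 22.8 kcal/mol.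

Now the transition states. The group stands on C4. The bond to look at now is C8-C4. In the optimised structures, C8-C4 at the transition state of the 4-bromophenyl member, 2.21 Å, is longer than that bond at the transition state of the methoxymethyl member, 2.17 Å. Next comes the bond at C3: O2-C3 at the transition state of the 4-bromophenyl member, 2.06 Å, is shorter than that bond at the transition state of the methoxymethyl member, 2.21 Å.

Convention for the rest of these notes: by bond order is meant the Wiberg bond order in the IAO basis, by charge the IAO charge, at B3LYP-D3(BJ)/def2-SVP. Which of the two new bonds has come further in the 4-bromophenyl member? At the transition state of the 4-bromophenyl member, C8-C4 and O2-C3 are about equally far along. Where on the path do the saddle points sit? The transition state is early in both members.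

Charges next, at the four atoms that take up the new bonds. The two members are about the same in the charge on O2, the charge on C8, the charge on C3 and the charge on C4, all at the transition state.

Then the end of the step, the closed ring. In the calculation, the reaction energy in electronic energy between the separate, relaxed molecules of the two sides at ωB97M-V/def2-TZVP//B3LYP-D3(BJ)/def2-SVP in the gas phase for the methoxymethyl member, -59.8 kcal/mol, is lower than that for the 4-bromophenyl member, -55.6 kcal/mol. Another pair of barriers from the calculation: the barrier in electronic energy above the separated molecules at B3LYP-D3(BJ)/def2-SVP in the gas phase for the methoxymethyl member, 14.1 kcal/mol, is lower than that for the 4-bromophenyl member, 16.9 kcal/mol.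

Does the O2-C3 distance at the transition state go along with the barrier here?

In this pair the lower barrier in electronic energy above the separated molecules at ωB97M-V/def2-TZVP//B3LYP-D3(BJ)/def2-SVP in the gas phase goes with the longer O2-C3 distance at the transition state.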